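`C/[N:1]=[N+:9](\C)[N-:2]C(=O)C(F)(F)F.C1[CH:5]=[CH:6]1>>C[N:1]1[N:9](C)[N:2](C(=O)C(F)(F)F)[C@@H:6]2C[C@H:5]12`

`CC(=O)[N-:2]/[N+:9](C)=[N:1]/C.C1[CH:5]=[CH:6]1>>CC(=O)[N:2]1[N:9](C)[N:1](C)[C@H:5]2C[C@@H:6]12`

Taken from left to right as drawn, the one reaction is a 1,3-dipolar cycloaddition of an azimine to an alkene and so is the other.

The one change between the two structures is the group on N2: the trifluoroacetyl member has a trifluoroacetyl group there, the acetyl member an acetyl group. On the left-hand side of each reaction stand two molecules. One is the azimine, an open chain of three nitrogens, N1, N9 and N2, with a double bond N1-N9, a formal plus charge on N9 and a formal minus charge on N2. The other is a three-membered carbon ring with its double bond at C5-C6. On the right-hand side stands one molecule with no formal charges: a ring of five atoms, N1, N9, N2, C6 and C5, that shares C5-C6 with the three-membered ring. It has two new bonds, N1-C5 and N2-C6. The double bond C5-C6 drops to a single bond, and N1-N9 drops to a single bond too. On both sides the changed group sits directly on N2, an atom whose bonds change, joined through its carbonyl carbon. Its end carbon, next to that carbonyl carbon, carries three fluorines in the trifluoroacetyl member and three hydrogens in the acetyl member.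

Right-hand side less left-hand side, taken between the separate, relaxed molecules of the two sides: that is either member's reaction energy; the level B3LYP-D3(BJ)/def2-SVP and the gas phase are common to the four reaction energies; neither kind of energy has structures of its own: structures and harmonic frequencies are those of B3LYP-D3(BJ)/def2-SVP; lower means further towards the negative; at 1.0 kcal/mol or less apart, two reaction energies are too close to call; free energy is meant at 298.15 K, with each molecule as an ideal gas at 1 atm; a product that is one molecule has less free motion than the two reactants had, and only the free energy counts that loss of entropy. In electronic energy the trifluoroacetyl member shows a reaction energy of -64.1 kcal/mol, the acetyl member one of -69.8 kcal/mol: the acetyl member is lower in reaction energy by 5.7 kcal/mol. The trifluoroacetyl member's reaction energy in free energy amounts to -44.9 kcal/mol, the acetyl member's to -50.9 kcal/mol; the acetyl member's reaction energy is the lower of the two, by 6.0 kcal/mol. The difference, the acetyl member's reaction energy less the trifluoroacetyl member's, is itself a reaction energy: that of a formal exchange, the acetyl member's reaction run forwards and the trifluoroacetyl member's run backwards. The trifluoroacetyl member's reaction energy shifts by +19.2 kcal/mol between electronic energy and free energy; the acetyl member's shifts by +18.9 kcal/mol; with its sign, the difference is -5.7 kcal/mol before and -6.0 kcal/mol after the change, 0.3 kcal/mol apart. In this class, where 289 pairs of 214 reactions are counted, one reaction energy shifts by 19.2 kcal/mol and a pair's difference by 0.6 kcal/mol (median sizes); in eight pairs out of ten the difference changes by 1.0 kcal/mol at most; for the 224 pairs that can be ranked in electronic energy, the ranking in free energy is the same in 208, reversed in none and too close to call in 16; this pair is part of that count. On a further pair from this class, the difference in free energy can be put equal to the one in electronic energy, a rule that is off by 1.0 kcal/mol or less eight times out of ten; the ranking is kept in 208 of 224 ranked pairs; for a single reaction energy the median shift is 19.2 kcal/mol, two times the difference's 0.6 kcal/mol or more; agreement between the two settings is counted; the accuracy of the harmonic treatment is a separate matter. For this pair the rule is off by 0.3 kcal/mol, a miss within the 1.0 kcal/mol that covers eight pairs in ten; the acetyl member stays the lower member, in electronic energy and in free energy.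

How often such an estimate holds was counted on some computed cases of the class; for further cases it may hold less often.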